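`COC(=O)[C:1]1=[C:4](OC(F)(F)F)[O:5][C:7](=[O:10])[C:9]1=[O:8]`

The ring of the reactant holds five atoms: C1, C4, O5, C7 and C9. C1 bears the ester group, C4 bears the trifluoromethoxy group, C7 bears O10 and C9 bears O8, so two carbonyl carbons stand side by side, with O5 linking C7 to C4. The step is drawn as `COC(=O)[C:1]1=[C:4](OC(F)(F)F)[O:5][C:7](=[O:10])[C:9]1=[O:8]>>COC(=O)[C:1]([C:4](OC(F)(F)F)=[O:5])=[C:9]=[O:8].[C-:7]#[O+:10]`. As drawn, from left to right, this step is a loss of carbon monoxide from a furan-2,3-dione to an alpha-oxoketene. Two bonds break, O5-C7 and C7-C9, and none forms, so C7 leaves the ring with O10. As drawn, O5-C4 rises to a double bond, C1-C4 drops to a single bond, C9-C1 rises to a double bond and C7-O10 rises to a triple bond.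

From the structures one would expect the two breaking bonds to part unevenly. The forecaster reasoned that O5-C7 was the weaker and more polarized of the pair and would stretch first. C7-C9 should lag, with the departing fragment sliding away. The forecaster argued that two bonds lost and none gained would cost real activation, and that the ester and trifluoromethoxy groups would keep that cost in check. It reasoned that the new ketene and the carbon monoxide would be well developed by the time the second bond was mostly gone. That should place the transition state in the middle of the path, like neither the reactant nor the product. The forecaster expected one stage, with no intermediate on the way.

On what terms are the numbers counted? The level is B3LYP-D3(BJ)/def2-SVP in the gas phase and the energies are given in electronic energy, unless something else is named; a barrier is counted from the minimum at the reactant end of the path. Bond orders are Wiberg bond orders in the IAO basis.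

Take O5-C7 and C7-C9 partway up: how long are they, and how much bond is left? 25% into the stretch of the path in which the bonds change, the electronic energy at B3LYP-D3(BJ)/def2-SVP in the gas phase stands at 13.0 kcal/mol above the minimum at the reactant end of the path; O5-C7 is 1.89 Å long (bond order 0.39), C7-C9 is 1.71 Å long (0.73).

Where does the transition state lie? The transition state comes at 46% of the stretch of the path in which the bonds change. The blind forecast that the transition state would be central does not hold: judged by how far the bond changes have come, the transition state is late.

Do O5-C7 and C7-C9 go together, or one after the other? The forecast that O5-C7 would change before C7-C9 along the path holds: along the path C7-C9 lags behind O5-C7. In figures, O5-C7 reaches half of its change at 21% of the stretch of the path in which the bonds change, while C7-C9 reaches half of its change at 45% of that stretch.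

How high is the saddle point? The calculation arrives at a barrier in electronic energy above the minimum at the reactant end of the path at B3LYP-D3(BJ)/def2-SVP in the gas phase that comes to 17.0 kcal/mol. Beside it stands a barrier in electronic energy above the minimum at the reactant end of the path at ωB97M-V/def2-TZVP//B3LYP-D3(BJ)/def2-SVP in the gas phase that comes to 16.3 kcal/mol. As to the height, the blind forecast of 28.0 kcal/mol for the barrier in electronic energy above the minimum at the reactant end of the path at B3LYP-D3(BJ)/def2-SVP in the gas phase lies 11.0 kcal/mol over the calculated value.

And what remains of O5-C7 and C7-C9 further on? 50% into the stretch of the path in which the bonds change, the electronic energy at B3LYP-D3(BJ)/def2-SVP in the gas phase stands at 16.9 kcal/mol above the minimum at the reactant end of the path; O5-C7 is 2.13 Å long (bond order 0.18), C7-C9 is 2.05 Å long (0.37). At 50% of that stretch the path is not yet at its end: the energy there lies 14.2 kcal/mol above the minimum at the product end of the path. The calculation finds a reaction energy of 2.7 kcal/mol in electronic energy between the minima at the two ends of the path at B3LYP-D3(BJ)/def2-SVP in the gas phase.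

How many stages does the path run through? The blind forecast that the path would run in one stage holds: the path runs in one stage. For steps of this kind the more reliable ωB97M-V/def2-TZVP puts the reaction energy about 7 kcal/mol lower than B3LYP-D3(BJ)/def2-SVP does, which would make it about -4 kcal/mol for this step. In electronic energy the path therefore ends below its start, not above.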